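I read the drawing and nothing else for now. The step as drawn is `C[C:8](=[S:3])[O:1][c:5]1ccc(-c2ccccc2F)cc1>>C[C:8]([S:3][c:5]1ccc(-c2ccccc2F)cc1)=[O:1]`. On the left, C8 carries a methyl group, a double bond to S3 and a single bond to O1. O1 bridges C8 and C5. C5 is a ring carbon of a benzene ring, with two ring neighbours of its own. On that ring, para to C5, stands a second benzene ring, and this one bears a fluorine on the carbon ortho to the link between the rings. S3 has C8 as its one partner on the left. O1 has two partners, C8 and C5.

Now the right side. Each side holds the same atoms, and only the links differ. C8 still carries its methyl group and still holds both O1 and S3. C5 now sits on S3, and O1 is bound to C8 alone, by a double bond. I name the changes. C5-S3 forms. C5-O1 breaks. O1-C8 rises to a double bond. C8-S3 drops to a single bond. The fluorinated ring and the methyl group keep their bonds as drawn. Four atoms matter, then: C5, O1, C8 and S3. I keep these four in view. As drawn, from left to right, this step is a 1,3 shift of an aryl group from oxygen to sulfur in O-aryl thiono compounds.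

Now I want numbers, so I fix their terms. The setting, unless another is named: electronic energy, B3LYP-D3(BJ)/def2-SVP, the gas phase, with a barrier measured from the minimum at the reactant end of the path. Bond orders are Wiberg bond orders in the IAO basis and charges are IAO charges. The path runs in one stage.

I follow C5 along the way. I look at its two contacts, C5-S3 and C5-O1. At 2% of the stretch of the path in which the bonds change, the electronic energy at B3LYP-D3(BJ)/def2-SVP in the gas phase is 16.1 kcal/mol above the minimum at the reactant end of the path, with C5-S3 at 2.59 Å (bond order 0.07), C5-O1 at 1.46 Å (0.90).

Next I commit to the top of the climb. How high is the barrier? In the calculation the climb comes out as a barrier of 41.6 kcal/mol above the minimum at the reactant end of the path, in electronic energy at B3LYP-D3(BJ)/def2-SVP in the gas phase. Beside it stands a barrier of 43.8 kcal/mol above the minimum at the reactant end of the path, in electronic energy at ωB97M-V/def2-TZVP//B3LYP-D3(BJ)/def2-SVP in the gas phase.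

Where does the transition state lie? 49% of the stretch of the path in which the bonds change lies before the transition state. How far have the forming and breaking bonds changed there? At the transition state the two forming and breaking bonds stand, on average, at 54% of their change in bond order; under 40% counts as early and over 60% as late, so it is central; the per cent of the stretch measures something else, the place on the way.

I go back to C5, to S3 and to O1. At 49% of the stretch of the path in which the bonds change, the electronic energy at B3LYP-D3(BJ)/def2-SVP in the gas phase is 41.6 kcal/mol above the minimum at the reactant end of the path, with C5-S3 at 2.29 Å (bond order 0.54), C5-O1 at 1.87 Å (0.43). At 49% of that stretch the path is not yet at its end: the energy there lies 52.5 kcal/mol above the minimum at the product end of the path. The calculation finds a -10.9 kcal/mol reaction energy between the minima at the two ends of the path, in electronic energy at B3LYP-D3(BJ)/def2-SVP in the gas phase.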